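`C/[CH:3]=[N:9]/C[C:8](O)=[O:6]`

Which of the bonds C8-N9, C3-O6, C8-O6 and C3-N9 have to be made and which broken in `C/[CH:3]=[N:9]/C[C:8](O)=[O:6]>>C[CH:3]1[O:6][C:8]2(O)C[N:9]21`, and what does the calculation give for the barrier of this step, for its place among its class and for a next step of that class? The steps classed with this one are steps that start from one molecule, taken from two public data sets and computed anew; they share one pattern of bonds with it: a carbon-nitrogen bond forms, a carbon-oxygen bond forms, a carbon-nitrogen double bond becomes a single bond and a carbon-oxygen double bond becomes a single bond. The sorting looks at the changing bonds and at which of them share an atom, at nothing beyond in the molecule; the members hold up to 8 non-hydrogen atoms.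

The reactant `C/[CH:3]=[N:9]/C[C:8](=[O:6])O` is an imine and a carboxylic acid in one molecule. C3 carries a methyl group and one hydrogen and is doubly bonded to N9. N9 also carries a methylene group, which links it to C8, the carbon of the carboxylic acid group. C8 carries a hydroxyl group and is doubly bonded to O6. Two bonds form: C8-N9 joins the acid carbon to the imine nitrogen, and C3-O6 joins the imine carbon to the carbonyl oxygen. C8-O6 drops to a single bond, and C3-N9 drops to a single bond. At the saddle point the reacting atoms C3, O6, C8 and N9 form a ring of four atoms. The product `C[CH:3]1[O:6][C:8]2(O)C[N:9]12` is bicyclic, with two new rings that share the C8-N9 bond: a four-membered ring holding C3 and O6, and a three-membered ring closed by the methylene carbon. In it C8 bears the hydroxyl group, O6, N9 and the methylene carbon, C3 bears the methyl group, one hydrogen, O6 and N9, and N9 bears C3, C8 and the methylene carbon.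

Electronic energies in the gas phase, barriers from the minimum at the reactant end of the path; both levels on geometries from B3LYP-D3(BJ)/def2-SVP. The barrier of this step: 59.8 kcal/mol at M06-2X/def2-TZVP; 58.7 kcal/mol at ωB97M-V/def2-TZVP; the move, -1.1 kcal/mol. For that change the class's median is -1.5 kcal/mol over 36 steps computed alike; eight of ten lie between -2.5 kcal/mol and -0.4 kcal/mol; this step lies inside that span. For a next step of this class computed alike, add the class's median to its barrier at M06-2X/def2-TZVP and allow 1.1 kcal/mol either way for the barrier at ωB97M-V/def2-TZVP: of the steps counted, eight of ten or more bear that out. With nothing added this step's barriers at M06-2X/def2-TZVP and at ωB97M-V/def2-TZVP lie 1.1 kcal/mol apart; the sum with the median, 58.3 kcal/mol, is 0.4 kcal/mol off, within the allowance. This step belongs to the 36 steps counted.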